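Before trusting any claim about this reaction, look at what is drawn. The alkene `C1CC[C:2](C2CC2)=[CH:5]C1` sits inside a six-membered ring, and its two reacting carbons differ: C2 bears the cyclopropyl group and a ring methylene, while C5 bears one hydrogen and a ring methylene. The partner `[N-:4]=[N+:6]=[O:9]` is a chain of three atoms, with nitrogen N4 at one end, oxygen O9 at the other and N6 between them. What has to be known at the outset? Which end of the chain meets which carbon. Two pairings exist, and each closes a five-membered ring of C2, C5, O9, N6 and N4.

One pairing is `[N-:4]=[N+:6]=[O:9].C1CC[C:2](C2CC2)=[CH:5]C1>>C1CC[C@:2]2(C3CC3)[N:4]=[N:6][O:9][C@@H:5]2C1`. Here the new bonds are O9-C5 and N4-C2, and the cyclopropyl-bearing carbon ends up at nitrogen. The other pairing is `[N-:4]=[N+:6]=[O:9].C1CC[C:2](C2CC2)=[CH:5]C1>>C1CC[C@:2]2(C3CC3)[O:9][N:6]=[N:4][C@@H:5]2C1`. Here the new bonds are O9-C2 and N4-C5, and the cyclopropyl-bearing carbon ends up at oxygen. Each pairing forms two bonds, and on either one C2-C5 drops to a single bond and O9-N6 drops to a single bond. The drawings show what must change on each path, and they leave open what each change demands.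

What could be said from the drawings alone? The forecaster reasoned that the alkene would push electrons into the empty orbital of the partner. It thought that the density of the double bond would lean toward C5 and that positive charge would settle on C2. The cyclopropyl group was expected to stabilise that charge exceptionally well. It reasoned that N4 would bond to C5 and that O9 would then close onto C2. The forecaster argued that the opposite pairing would waste the cyclopropyl group. The forecaster expected that the cyclopropyl-bearing carbon at oxygen path would have the lower barrier, and it guessed a definite size for the gap.

Unless something else is named, an energy here is an electronic energy at ωB97M-V/def2-TZVP on geometries from B3LYP-D3(BJ)/def2-SVP in the gas phase and a barrier is counted from the separated molecules. The blind forecast that the cyclopropyl-bearing carbon at oxygen path would have the lower barrier holds: the barrier in electronic energy above the separated molecules at ωB97M-V/def2-TZVP//B3LYP-D3(BJ)/def2-SVP in the gas phase on the cyclopropyl-bearing carbon at oxygen path, 28.4 kcal/mol, is lower than that on the cyclopropyl-bearing carbon at nitrogen path, 29.8 kcal/mol. As to the size, the blind forecast of 4.0 kcal/mol for the gap by which the cyclopropyl-bearing carbon at oxygen path would lie below the other, both barriers taken in electronic energy above the separated molecules at ωB97M-V/def2-TZVP//B3LYP-D3(BJ)/def2-SVP in the gas phase, came out 2.6 kcal/mol too large.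

How wide is the gap itself? In the calculation, the barrier in electronic energy above the separated molecules at ωB97M-V/def2-TZVP//B3LYP-D3(BJ)/def2-SVP in the gas phase of the cyclopropyl-bearing carbon at oxygen path lies 1.4 kcal/mol below that of the cyclopropyl-bearing carbon at nitrogen path. Between these two, the cyclopropyl-bearing carbon at oxygen path is favoured over the cyclopropyl-bearing carbon at nitrogen path, of the paths computed.

A pair of barriers still says nothing about the structures behind them, so what has to be inspected next is each saddle point. For what comes now, by bond order is meant the Wiberg bond order in the IAO basis, by charge the IAO charge, at B3LYP-D3(BJ)/def2-SVP. In both transition states the reacting atoms form a ring of five atoms. Where along its path does each saddle point lie? The transition state is central in both paths.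

Take the cyclopropyl-bearing carbon at nitrogen path: how far have O9-C5 and N4-C2 come? O9-C5 has made 37% of its change in bond order at the transition state of the cyclopropyl-bearing carbon at nitrogen path, and N4-C2 has made 46% of its change in bond order. Now the same question for the cyclopropyl-bearing carbon at oxygen path, with O9-C2 and N4-C5 as its new bonds. O9-C2 has made 32% of its change in bond order at the transition state of the cyclopropyl-bearing carbon at oxygen path, and N4-C5 has made 48% of its change in bond order. N4-C5 is further along than O9-C2 at the transition state of the cyclopropyl-bearing carbon at oxygen path.

Do the ends of the three-atom chain tell the two saddle points apart? The two paths are about the same in the charge on O9 and the charge on N4, all at the transition state. The alkene carbons are the next thing to inspect, each of them bonding to a different end on the two paths. On the cyclopropyl-bearing carbon at nitrogen path, the calculation places 0.03 e on C2 at the transition state of the cyclopropyl-bearing carbon at nitrogen path and -0.07 e on C5. On the cyclopropyl-bearing carbon at oxygen path, it places 0.09 e on C2 at the transition state of the cyclopropyl-bearing carbon at oxygen path and -0.13 e on C5.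

And the products, once relaxed? The reaction energy in electronic energy between the separate, relaxed molecules of the two sides at ωB97M-V/def2-TZVP//B3LYP-D3(BJ)/def2-SVP in the gas phase on the cyclopropyl-bearing carbon at nitrogen path, -13.5 kcal/mol, and that on the cyclopropyl-bearing carbon at oxygen path, -14.1 kcal/mol, are about the same.

One check remains: the same two saddle points, taken at the level of the geometries themselves. The barrier in electronic energy above the separated molecules at B3LYP-D3(BJ)/def2-SVP in the gas phase on the cyclopropyl-bearing carbon at oxygen path, 22.8 kcal/mol, is lower than that on the cyclopropyl-bearing carbon at nitrogen path, 24.3 kcal/mol.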